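Student: What happens in `C[C:2]([CH-:7][N+:6](C1OCCO1)=[CH2:10])=[C:1](C)[CH3:3]>>C/[C:2](=[CH:7]/[N:6](C1OCCO1)[CH3:10])[C:1](C)=[CH2:3]`, and how high is the barrier of this step?

Tutor: One bond forms, H3-C10, and one breaks, H3-C3. The step drawn here, read from left to right, is a [1,6] shift of hydrogen from a methyl group, cis to the dipole on the far carbon of the vinyl group, to the methylene end of a vinyl azomethine ylide, giving an N-methyl-1-aminodiene. Start with the reactant, `[CH2:10]=[N+:6]([CH-:7][C:2](C)=[C:1](C)[CH3:3])C1OCCO1`. Its N6 carries a formal positive charge and is double-bonded to C10, a methylene carbon with two hydrogens. C7 carries a formal negative charge and one hydrogen, and it is joined to both N6 and C2. The third group on N6 is a five-membered ring with two oxygens, attached through the carbon between them. C2 is double-bonded to C1 and bears a methyl group. C1 bears two methyl groups, and one of these is C3, which holds H3. The product, `[CH2:3]=[C:1](C)/[C:2](C)=[CH:7]\[N:6]([CH3:10])C1OCCO1`, has no formal charges. C3-C1 rises to a double bond, C2-C7 rises to a double bond, and C1-C2 and N6-C10 each drop to a single bond. C10 is now a methyl group on N6, and C3 is a methylene end.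

Both barriers are electronic energies in the gas phase, counted from the reactant at its lowest located minimum, on geometries from B3LYP-D3(BJ)/def2-SVP. This step's barrier reads 6.0 kcal/mol at M06-2X/def2-TZVP and 5.8 kcal/mol at ωB97M-V/def2-TZVP, a move by -0.2 kcal/mol. That move has a median of -0.6 kcal/mol in its class (127 steps computed alike) and runs from -1.2 kcal/mol to 0.0 kcal/mol in eight of ten: this step lies inside that span. The ωB97M-V/def2-TZVP barrier of a next step computed alike is estimated from its M06-2X/def2-TZVP barrier by adding the class's median, and 0.6 kcal/mol is the allowance: of the steps counted, eight of ten or more bear that out. On this step itself the barrier at M06-2X/def2-TZVP lies 0.2 kcal/mol from the one at ωB97M-V/def2-TZVP; the median added brings it to 5.4 kcal/mol, 0.4 kcal/mol away: within the allowance; here the barrier at M06-2X/def2-TZVP taken as it is lies nearer than the sum. This step is itself among the 127 steps counted.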